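`C1N(CCCC1)c1cc(F)ccc1-c1nnc(cc1)NS(=O)(=O)[CH2:4][C@H:1]1[CH2:3][O:6][CH2:7][CH2:2][CH2:5]1`

The part that moves is the ring C1-C3-O6-C7-C2-C5, a saturated ether ring, and we draw the whole molecule around it. `C1N(CCCC1)c1cc(F)ccc1-c1nnc(cc1)NS(=O)(=O)[CH2:4][C@H:1]1[CH2:3][O:6][CH2:7][CH2:2][CH2:5]1` The step is a tetrahydropyran ring leaving its chair. We walk round the board: O6 sits between C3 and C7, and C1 carries the arm through C4 to the sulfonyl sulfur. Past that sulfur comes the sulfonamide nitrogen, then a pyridazine ring bearing a fluorophenyl ring, and that ring carries a piperidine ring. In the chair, C4 on C1 is equatorial. The ring sets out as a chair and ends as a twist-boat. We want the energy of that journey. A neural network potential named OrbMol v2 produced the structures and energies. Before we read any energy, we set down the forecast made from the drawing and the motion alone.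

The forecaster took the saturated ether ring as an ordinary chair to twist-boat path, one that passed through a half-chair-like region with several ring torsions forced towards eclipsing. The forecaster reasoned that swapping a ring carbon for oxygen removed some hydrogen eclipsing while bringing in shorter carbon–oxygen bonds, and judged that these roughly cancelled, which left the barrier near that of the all-carbon ring. The forecaster then turned to the arm at C4, which was free of axial crowding in the chair and could stay pseudo-equatorial in the twist-boat, and charged it only a little extra for gauche contacts and a poorer torsion about C1-C4. The sulfonyl group and the heteroaryl system beyond C4 could rotate away, the forecaster thought, and so had little steric effect. Contacts of the sulfonamide hydrogen with O6, or of the sulfonyl oxygens with ring hydrogens, seemed likely to help the starting minimum at least as much as the twist-boat, and the forecaster credited the end form with no net stabilisation. The forecaster then summed these terms into one figure for the barrier and one for the twist-boat.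

The zero is the starting minimum, in gas-phase electronic energy. Turning to the energy profile, we find a saddle point 9.8 kcal/mol above the start. The path was traced from one initial conformer. We now set the forecast beside this result. The guess of 10.8 kcal/mol for the barrier was 1.0 kcal/mol too high. The second minimum sits 4.8 kcal/mol above the first, and we also read off a barrier of 5.0 kcal/mol for the way back. The forecast of 5.8 kcal/mol for end minus start was 1.0 kcal/mol too high. Next we look at the ring itself along the path. At the transition state the total pucker of the ring comes to 0.59 Å; it is 0.57 Å in the chair and 0.79 Å in the twist-boat. The potential was fitted to ωB97M-V in def2-TZVPD. We mark the end of the path on the board at the second minimum. This is the first leg of a ring inversion; the way on to the other chair was not computed.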